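The bonds to be made and broken stand in the reaction `CC(=O)[C@@:5]1([O:4][C:7](C)=[O:6])CCCC[CH2:3]1>>C[C:7]([OH:6])=[O:4].CC(=O)[C:5]1=[CH:3]CCCC1`: H3-O6 forms, H3-C3 breaks and C5-O4 breaks. The step drawn here, read from left to right, is an ester pyrolysis (syn elimination of an acid from a carboxylic or carbonic ester). The reactant, `C[C:7](=[O:6])[O:4][C:5]1(C(C)=O)CCCC[CH2:3]1`, is built on a saturated six-membered carbocycle. Its ring carbon C5 carries no hydrogen: beyond its two ring neighbours it bears an acetyl group and the ester oxygen O4. O4 is joined to the acyl carbon C7, which bears a methyl group and the carbonyl oxygen O6, and the ester is therefore an acetate. C3 is a ring methylene bonded directly to C5, and H3 is one of its two hydrogens. The ketone carbonyl of the acetyl group on C5 carries no label, and none of its bonds changes as drawn. H3-C3 breaks as H3 passes to O6, and C5-O4 breaks, which separates the ester oxygen from the ring. Three further bonds change in order: C3-C5 rises to a double bond, O4-C7 rises to a double bond, and C7-O6 drops to a single bond. At the saddle point the reacting atoms H3, C3, C5, O4, C7 and O6 form a ring of six atoms, and in that transition state the ketone carbonyl of the acetyl group on C5 lies s-cis to the forming C3-C5 double bond. Two molecules result: `C[C:7](=[O:4])[OH:6]`, acetic acid, in which C7 bears O4 as its carbonyl oxygen and O6 as a hydroxyl oxygen carrying the former H3, and `CC(=O)[C:5]1=[CH:3]CCCC1`, a cyclohexene whose new ring double bond joins C5, which keeps the acetyl group, to C3, which now bears one hydrogen. Geometries from B3LYP-D3(BJ)/def2-SVP; on them electronic energies in the gas phase, barriers from the reactant at its lowest located minimum. This step's barrier reads 44.1 kcal/mol at B3LYP-D3(BJ)/def2-SVP and 43.2 kcal/mol at B3LYP-D3(BJ)/def2-TZVP, a move by -0.9 kcal/mol. The 151 steps of its class computed alike show -1.1 kcal/mol in the median for that change, eight of ten between -1.7 kcal/mol and 0.0 kcal/mol: this step lies inside that span. Add the class's median to a barrier at B3LYP-D3(BJ)/def2-SVP: in eight of ten or more of these steps the sum lay within 1.1 kcal/mol of the barrier at B3LYP-D3(BJ)/def2-TZVP; on a next step of the class allow for as much. For this step too the sum came within the allowance: 43.0 kcal/mol, 0.2 kcal/mol from its barrier at B3LYP-D3(BJ)/def2-TZVP; without the median added the miss is 0.9 kcal/mol; this step is itself among the 151 steps counted. B3LYP-D3(BJ)/def2-TZVP puts this step's barrier too low: on the same geometries ωB97M-V/def2-TZVP gives 50.2 kcal/mol.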